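Trust the drawing first, and nothing else. The step as drawn is `C[C@@H]1[C@@H](C(=O)N(C)C)[C@H:3]2[N:6]=[N:9][C@:4]1(C)[N:1]=[N:8]2>>C[C@@H]1[C@@H](C(=O)N(C)C)[CH:3]=[N:6][N:9]=[C:4]1C.[N:8]#[N:1]`. On the left, C3 carries a hydrogen and C4 carries a methyl group. The carbon next to C3 bears the dimethylamide group, the carbon next to C4 bears a second methyl group, and these two neighbours are bonded to each other. C3 and C4 are thus two different carbons, and nothing in the drawing makes their bonds to nitrogen equal. Three bridges join C3 to C4: one runs through N6 and N9, one through N8 and N1, and one through the two substituted carbons. Each ring of the bicyclic reactant counts six atoms. On the right stands a single six-membered ring, beside dinitrogen.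

Two bonds break, C4-N1 and N8-C3, and N1 and N8 leave as dinitrogen. N1-N8 rises to a triple bond. C3-N6 rises to a double bond, and so does C4-N9, while N6-N9 drops to a single bond. As drawn, from left to right, this step is a retro-Diels-Alder loss of dinitrogen from the bicyclic adduct of an azine and an alkene.

Two matters stay open: the place of the transition state, and the order in which the two breaking bonds give way. Energies are given in electronic energy at B3LYP-D3(BJ)/def2-SVP in the gas phase, unless something else is named, and a barrier is counted from the minimum at the reactant end of the path. The bond orders are of Wiberg's kind, in the IAO basis.

Start with the two bonds that must go. How long are C4-N1 and N8-C3 at the near end of the stretch, and where does the energy stand? 2% into the stretch of the path in which the bonds change, the electronic energy at B3LYP-D3(BJ)/def2-SVP in the gas phase stands at 2.0 kcal/mol above the minimum at the reactant end of the path; C4-N1 is 1.55 Å long (bond order 0.89), N8-C3 is 1.53 Å long (0.91).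

Where does the transition state lie? The transition state comes at 29% of the stretch of the path in which the bonds change, and judged by how far the bond changes have come, the transition state is central.

How high is the barrier over which C4-N1 and N8-C3 have to pass? The calculation gives a barrier in electronic energy above the minimum at the reactant end of the path at B3LYP-D3(BJ)/def2-SVP in the gas phase that comes to 9.4 kcal/mol. Beside it stands a barrier in electronic energy above the minimum at the reactant end of the path at ωB97M-V/def2-TZVP//B3LYP-D3(BJ)/def2-SVP in the gas phase that comes to 12.4 kcal/mol.

C3 and C4 differ, so the sceptic presses the point. Does one of C4-N1 and N8-C3 run ahead, or do they change together? Along the path C4-N1 and N8-C3 change together.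

And at which point of the stretch does each bond reach the middle of its change? C4-N1 reaches half of its change at 34% of the stretch of the path in which the bonds change, and N8-C3 reaches half of its change at 35% of that stretch. The path runs in one stage.

What remains of C4-N1 and N8-C3 at the far point of the stretch? 96% into the stretch of the path in which the bonds change, the electronic energy at B3LYP-D3(BJ)/def2-SVP in the gas phase stands at 18.8 kcal/mol below the minimum at the reactant end of the path; C4-N1 is 2.44 Å long (bond order 0.05), N8-C3 is 2.45 Å long (0.06). The point at 96% of that stretch is not the path's end: its energy stands 17.4 kcal/mol above the minimum at the product end of the path. The step comes with a reaction energy in electronic energy between the minima at the two ends of the path at B3LYP-D3(BJ)/def2-SVP in the gas phase that comes to -36.2 kcal/mol.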